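Bonds to break and bonds to make: they all sit in the ring of `N#Cc1ccc([C@@H:9]2[CH2:7][C:3](=O)[O:1]2)cc1>>N#Cc1ccc([CH:9]=[CH2:7])cc1.O=[C:3]=[O:1]`. C7-C3 breaks. C9-O1 breaks. C7-C9 rises to a double bond, and O1-C3 rises to a double bond as well. Walk round the ring as drawn: O1 is bonded to C3 and C9, C3 is bonded to C7, and C7 is bonded to C9, so the ring has four atoms and each of its four bonds is on that list. For a synthetic chemist this reads as a ring ester giving up carbon dioxide and leaving an alkene behind. One molecule goes in and two come out. Now the atoms one at a time. C3 starts with single bonds to C7 and O1 and a double bond to its carbonyl oxygen, and it ends with two double bonds to oxygen in `O=[C:3]=[O:1]`. C7 starts with single bonds to C3 and C9, and it ends with a double bond to C9. C7 keeps its two hydrogens and C9 keeps its one, so no hydrogen has to move. C9 also keeps its aryl group, which gives the alkene `[CH2:7]=[CH:9]c1ccc(C#N)cc1`. C9 is the one stereocentre in `N#Cc1ccc([C@@H]2CC(=O)O2)cc1`, and `C=Cc1ccc(C#N)cc1` has none. What does it cost to reach the saddle point between these structures?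

Energies are electronic, at B3LYP-D3(BJ)/def2-SVP; the barrier is counted from the minimum at the reactant end of the path; each number in a solvent rests on single points at the gas-phase geometries and is set against the gas phase; 0.5 kcal/mol or less counts as about the same. The calculation gives this step a barrier of 34.0 kcal/mol in the gas phase. The cyano group stands on the aryl ring, para to the ring carbon bonded to C9. The conductor-like model lowers the barrier by 4.5 kcal/mol in acetonitrile and lowers it by 2.3 kcal/mol in toluene. The carbonyl oxygen on C3 carries no label, and its bond to C3 stays a double bond as drawn. SMD lowers the barrier by 4.1 kcal/mol in acetonitrile and lowers it by 1.8 kcal/mol in toluene. The aryl ring stays whole as drawn on both sides of the arrow. For each solvent the two continuum models, the conductor-like one and SMD, give barriers within 0.5 kcal/mol of each other. Charges are IAO charges. The labelled atoms are the ring oxygen O1, the carbonyl carbon C3, the methylene carbon C7 and the aryl-bearing carbon C9; at them C7-C3 and C9-O1 break, and C7-C9 and O1-C3 rise to double bonds. At the transition state the labelled atoms bear 0.22 e more charge, signs aside, than at the reactant end of the path. Take 100 steps computed alike whose labelled atoms bear over 0.10 e more charge, signs aside, at the transition state: acetonitrile in the conductor-like model lowers the barrier in 64 of them, leaves it about the same in 20 and raises it in 16; this step is among the 64 with the lower barrier; in SMD acetonitrile lowers this step's barrier. On the same geometries the more reliable ωB97M-V/def2-TZVP gives this step a gas-phase barrier of 41.2 kcal/mol.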